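The bonds that have to be made and broken can be read from this drawing: `C/[N:2]=[C:5](\C)[O:4][c:6]1cccc(-c2ccco2)c1>>C[N:2]([C:5](C)=[O:4])[c:6]1cccc(-c2ccco2)c1`. The step drawn here, read from left to right, is a Chapman rearrangement.

C6-N2 is the bond to make, and C6-O4 is the bond to break. C6 is a carbon of the benzene ring, so the aryl group is bonded to O4 on the left of the arrow and to N2 on the right. Two further bonds change in the same step, and both lie in the short chain between O4 and N2: O4-C5 rises to a double bond, and C5-N2 drops to a single bond.

The starting molecule is an aryl imidate. C5 carries a methyl group, a single bond to O4 and a double bond to N2. N2 carries a methyl group of its own and no hydrogen. O4 has two neighbours, C5 and C6. The benzene ring has two substituents, meta to each other: O4 at C6, and a furan ring at the other position. The furan ring has five members, one of them oxygen, and it is joined to the benzene ring through the carbon next to that oxygen. The furan ring stands unchanged on both sides of the arrow, and so do the two methyl groups. Neither structure carries a formal charge, and the two are isomers.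

The product is an amide: O4 is now the carbonyl oxygen on C5, and N2 bears three single bonds, to its methyl group, to C5 and to C6.

B3LYP-D3(BJ)/def2-SVP, gas phase, for energies, geometries and harmonic frequencies alike; in this class one molecule passes through the saddle point, and both barriers count from the reactant at its lowest located minimum. Zero-point energy is what a molecule's vibrations keep at absolute zero; a barrier takes in its change from starting point to saddle point. This reaction's barrier: 40.5 kcal/mol in electronic energy, 38.9 kcal/mol with zero-point energy; the correction is -1.6 kcal/mol. In the 127 reactions counted for this class the median correction is -1.7 kcal/mol, four in five from -1.9 kcal/mol to -1.4 kcal/mol. What to try on a further reaction of the class: take off 1.7 kcal/mol, allow a margin of 0.3 kcal/mol; at least four cases in five stayed inside that. 40.5 kcal/mol less 1.7 kcal/mol leaves 38.8 kcal/mol; computed: 38.9 kcal/mol; the gap, 0.1 kcal/mol, lies inside the margin.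

How often such an estimate holds was counted on some computed cases of the class; for further cases it may hold less often.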